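The bonds to be made in `OC[C@@H]1[C@@H](O)[C@@H]([C@@H](O)[C@@H](O1)O[C@H]1[C@H]([CH:7]=[CH2:3])[C@@H](C(C(=O)OC)=CO1)/C=C/CC(OC)=O)O.C1(CCCCC1)[C:5]#[N+:2][O-:6]>>[C@H:7]1([C@H]2[C@@H](OC=C(C(OC)=O)[C@H]2/C=C/CC(OC)=O)O[C@@H]2O[C@H](CO)[C@@H](O)[C@@H]([C@H]2O)O)[O:6][N:2]=[C:5]([CH2:3]1)C1CCCCC1` are C3-C5 and C7-O6. In kind, the step is a cycloaddition of a nitrile oxide to a terminal alkene. As drawn, C3 and C7 are the two carbons of the terminal vinyl group of the substrate, joined by a double bond. C5, N2 and O6 form the reacting chain of the cyclohexyl nitrile oxide, with a triple bond between C5 and N2, a formal positive charge on N2 and a formal negative charge on O6. In the product, C3-C7 is a single bond, C5-N2 is a double bond, and C7, C3, C5, N2 and O6 make up one new ring.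

The groups around these atoms can be read off the drawing. C3 carries two hydrogens. C5 carries the cyclohexyl group. C7 carries one hydrogen and is bonded to a carbon of a six-membered ring containing one oxygen. The next atom of that ring bears two oxygens, one of them linking it to a second six-membered ring with a hydroxymethyl group and three hydroxyl groups. Behind both energies and geometries stands a neural network potential, OrbMol v2. The potential was trained to match ωB97M-V/def2-TZVPD. Energies and geometries both include a correction from a small network trained on related steps at the potential's target DFT level.

How far apart are the reacting atoms at the saddle point, and how do those separations compare with the new bonds in the product? The transition state has 2.12 Å for C3-C5 and 2.31 Å for C7-O6. Beside these stand a C3-C5 distance of 1.51 Å at the end of the path and a C7-O6 distance of 1.45 Å at the path's product end.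

GFN2-xTB yielded the Wiberg bond orders and the charges. How much bonding do the new contacts carry at the transition state? The computation finds a C3-C5 bond order of 0.29 at the transition state and a C7-O6 bond order of 0.19. What of the bonds within the two reacting groups? They show a C3-C7 bond order of 1.67, a C5-N2 bond order of 2.09 and an N2-O6 bond order of 1.35.

Which partner gives up charge? In the calculation, the substrate has given up electron density at the transition state, and the cyclohexyl nitrile oxide has taken up electron density at the transition state.

There remain the energies. The measure is gas-phase electronic energy, from the two partners' complex. How high does the barrier lie? The computation gives a 20.1 kcal/mol barrier. Where does the step stand overall? It comes out with an energy of reaction of -43.2 kcal/mol, between the path's two minima. Only one starting arrangement and conformer of the partners was followed.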